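We put the molecule on the board: `O=c1c2ccccc2[nH]c(c1)C[C:7](C)(C)[CH:4]1[CH2:5][CH2:3][CH2:2][CH2:1][CH2:6]1`. We begin at the benzene ring, which is fused to a second ring holding a nitrogen with its hydrogen and, across from that nitrogen, a carbonyl. The ring carbon beside the nitrogen carries a methylene arm, and we follow that arm to C7, a quaternary carbon bearing a pair of methyl groups. From C7 we step to C4 and arrive at the ring C4-C5-C3-C2-C1-C6. The step is a cyclohexane ring moving out of its chair. Around C4 we count two outside neighbours of the folding atoms' story: a hydrogen, the chain through C7, and nothing else, while C5, C3, C2, C1 and C6 carry hydrogens alone. OrbMol v2 (a neural network potential) produced both geometries and energies. Now we write down what the drawing leaves open. Where does C7 stand on C4 at the outset? What shape does the ring reach at the end of the step? How deep is the puckering along the way? What does the trip cost in energy? C7 on C4 is equatorial in the starting chair. The ring sets out as a chair and ends as a twist-boat. The ring's puckering amplitude reads 0.61 Å at the top, against 0.58 Å in the chair and 0.82 Å in the twist-boat. The potential was built to copy ωB97M-V with def2-TZVPD. We turn now from the shapes to the energy column on our board. The zero is the starting minimum, in gas-phase electronic energy. Leaving the chair costs a 10.2 kcal/mol barrier. The path was traced from a single initial conformer. The end lies 4.4 kcal/mol above the start. The ring in the twist-boat faces a return barrier of 5.8 kcal/mol. That completes our walk along this path on the board. Other ways out of this chair, and the other chair, were not computed.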